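Bonds to make and break, by atom label, in this step: `CN[N:4]=[CH2:6].C[N:3](C)[CH3:9]>>CN[N:4]([CH2:6][N:3](C)C)[CH3:9]`. Sorted by what happens to the bonds, this step stands with steps that start from two molecules, from a public data set, recomputed at one level, in which likewise two carbon-nitrogen bonds form, a carbon-nitrogen bond breaks and a carbon-nitrogen double bond becomes a single bond. For the class it counts which bonds change and which of them share an atom, nothing else in the molecules; no member has more than 10 non-hydrogen atoms.

Two neutral molecules to start from, with no formal charge on any atom as drawn. The first, `CN[N:4]=[CH2:6]`, is the methylhydrazone of formaldehyde. Its carbon C6 is a terminal methylene, two hydrogens on it, doubly bonded to N4. N4 carries one further substituent, a second nitrogen that bears a hydrogen and a methyl group. The second, `C[N:3](C)[CH3:9]`, is trimethylamine. Its nitrogen N3 carries three methyl groups: C9 is the labelled one, with its three hydrogens, and the other two carry no label.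

N3-C6 forms, joining the amine nitrogen to the methylene carbon, and C6-N4 drops to a single bond. C9-N3 breaks and C9-N4 forms: the methyl group C9 changes nitrogen, from N3 to N4. At the saddle point the reacting atoms N3, C6, N4 and C9 make a ring of four atoms.

The product `CN[N:4]([CH3:9])[CH2:6][N:3](C)C` has N3-C6 and C9-N4 as its new bonds. C6 is now a methylene holding both N3 and N4, N4 carries C6, C9 and the second nitrogen, and N3 carries C6 and two methyl groups.

In this class two molecules meet at the saddle point; level, geometries and harmonic frequencies: B3LYP-D3(BJ)/def2-SVP; ideal gases, 298.15 K, 1 atm each; barriers count from the separated molecules. To the electronic barrier are added the changes in zero-point energy and thermal enthalpy and the entropy term, which is minus the temperature times the change in entropy. A correction of +11.7 kcal/mol leads from this step's barrier of 71.2 kcal/mol in electronic energy to 82.9 kcal/mol in free energy. By itself the entropy term is +12.0 kcal/mol: two molecules that moved freely are one unit at the saddle point, and that motion is now vibration. The class is counted over 102 steps: their median correction is +13.9 kcal/mol, and four in five of them fall between +12.0 kcal/mol and +15.1 kcal/mol; the step told here lies under that range. To estimate a further step of this class, add 13.9 kcal/mol to its electronic barrier and expect to be within 1.9 kcal/mol, as for at least four in five counted steps. 71.2 kcal/mol plus 13.9 kcal/mol makes 85.1 kcal/mol; computed: 82.9 kcal/mol; the gap, 2.2 kcal/mol, lies outside the margin.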